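What does the step `C[C@]1(C=O)C[C@:5]2(C)[N:4]=[CH:7][C@H:2]1[N:6]=[N:9]2>>C[C@]1(C=O)C[C:5](C)=[N:4][CH:7]=[CH:2]1.[N:6]#[N:9]` do to the bonds at its labelled atoms, and what barrier does it have?

C5 carries a methyl group, N4, N9 and a ring methylene; C2 carries a hydrogen, C7, N6 and a quaternary carbon, which bears a methyl group and a formyl group. The step drawn here, read from left to right, is a retro-Diels-Alder loss of dinitrogen from the bicyclic adduct of an azine and an alkene.

The reactant is a bicycle with C5 and C2 as its bridgeheads, and three bridges of two atoms each join them: N6 and N9, linked by a double bond; N4 and C7, linked by a double bond; and the quaternary carbon with the methylene. Two bonds break: C5-N9 and N6-C2. N6 and N9 leave as dinitrogen, where N9-N6, drawn double in the reactant, is a triple bond. The other product has a six-membered ring, in which C5-N4 rises to a double bond, C7-N4 drops to a single bond and C2-C7 rises to a double bond. C5 now bears its methyl group and the methylene, and C2 bears its hydrogen and the quaternary carbon.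

Gas phase, electronic energies, barriers from the reactant at its lowest located minimum; the geometries come from B3LYP-D3(BJ)/def2-SVP. This step's barrier is 6.9 kcal/mol at B3LYP-D3(BJ)/def2-SVP and 10.2 kcal/mol at ωB97M-V/def2-TZVP: it moves by +3.3 kcal/mol. Of its class 376 steps are computed alike: for them that move has a median of +3.3 kcal/mol, and eight of ten lie between +2.8 kcal/mol and +3.8 kcal/mol: this step lies inside that span. For a next step of this class computed alike, add the class's median to its barrier at B3LYP-D3(BJ)/def2-SVP and allow 0.5 kcal/mol either way for the barrier at ωB97M-V/def2-TZVP: of the steps counted, eight of ten or more bear that out. If nothing is added, this step's barrier at B3LYP-D3(BJ)/def2-SVP is 3.3 kcal/mol off the one at ωB97M-V/def2-TZVP; adding the median gives 10.2 kcal/mol and leaves 0.0 kcal/mol: within the allowance. This step is one of the 376 steps counted.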